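Notes to self on an oxygen swap between two neighbouring carbons. What the forecaster could see: the drawn reactant `C[C@H:7]([OH:9])[C@:4](N)(O)[O:8]O`, the drawn product `C[C@@H:7]([O:8]O)[C:4](N)(O)[OH:9]`, the list of changing bonds, and the method to be used. What it could not see: any computed energy, any distance, any bond order.

Reading the structures myself. In the reactant, C4 carries an amino group, a hydroxyl group and the hydroperoxy group through O8. C7 next to it carries a methyl group and the hydroxyl oxygen O9. In the product the two oxygens have changed places. C4-O8 breaks and C7-O9 breaks. C4-O9 forms and C7-O8 forms. The four reacting atoms C4, C7, O8 and O9 make a ring of four atoms at the transition state.

Now the forecast, retold. The forecaster reasoned that a four-centre exchange should be costly, since the orbital overlap would be poor and no pi system could relay the electrons. It thought the amino group on C4 should soften the cost, because the nitrogen lone pair would stabilise positive character on C4 as O8 departs. The barrier was therefore expected to be high but reduced by that help. On lengths, the forecaster expected both partial bonds at C4 to be long, with the breaking bond to O8 expected to be somewhat longer than the forming bond to O9. On position, the forecaster judged the swap to be close to balanced in energy, and it reasoned that a balanced step with a symmetric four-centre shape should put the transition state in the middle between the two sides.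

Next, the geometry from the calculation. The saddle point shows 2.17 Å for C4-O9 and 1.97 Å for C7-O8 and 2.19 Å for C4-O8 and 2.00 Å for C7-O9 at the transition state. Around C4 and C7 side by side: C7-O9 at the transition state, 2.00 Å, is shorter than C4-O8, 2.19 Å.

A note on terms for what follows: by bond order is meant the Wiberg bond order in the IAO basis, by charge the IAO charge, at B3LYP-D3(BJ)/def2-SVP on the data set's geometries. On the breaking pair, C4-O8 stands at 86% of its change in bond order at the transition state, and C7-O9 stands at 64% of its change in bond order. On the forming pair, C4-O9 stands at 15% of its change in bond order, and C7-O8 stands at 39% of its change in bond order. Averaged over the ring, the four forming and breaking bonds have made 51% of their change in bond order on average. The calculation also gives a synchronicity of 0.69 at the transition state. The charges at the two atoms of the C4-O8 bond are 0.49 e on C4 at the transition state and -0.42 e on O8.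

Then the energies. The convention I use: barriers are counted from the reactant as the data set optimised it on its own; unless something else is named they are given in electronic energy, in the gas phase, at B3LYP-D3/TZVP. The RGD1 data set gives the energies, at B3LYP-D3/TZVP; ours, on the set's geometries, are the bond orders and charges, at B3LYP-D3(BJ)/def2-SVP; the set assigned the saddle point to this reaction with a trained classifier, and it reports no path followed from it at a DFT level. For the forward direction the calculation gives a barrier in electronic energy at B3LYP-D3/TZVP in the gas phase (above the reactant as the data set optimised it on its own) that comes to 67.9 kcal/mol. Between the two sides it gives a reaction energy of -3.8 kcal/mol in electronic energy at B3LYP-D3/TZVP in the gas phase (between the molecules of the two sides, each as the data set optimised it on its own). For the way back it gives a 71.7 kcal/mol reverse barrier in electronic energy at B3LYP-D3/TZVP in the gas phase (above the product as the data set optimised it on its own).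

Verdicts, item by item. On the forming bond at C4: the blind forecast of 2.00 Å for C4-O9 at the transition state was 0.17 Å too short. On the breaking bond at C4: the forecast of 2.10 Å for C4-O8 was 0.09 Å too short, which counts as a hit. On where the transition state sits: the blind forecast that the transition state would be central holds: this is a central transition state. On the barrier: the blind forecast of 45.0 kcal/mol for the barrier in electronic energy at B3LYP-D3/TZVP in the gas phase (above the reactant as the data set optimised it on its own) was 22.9 kcal/mol too low.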